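Start with the drawing: `CC[N+:8](=[CH2:3])[O-:9].C/[N:7]=[CH:2]/CC(F)F>>CC[N:8]1[CH2:3][N:7](C)[C@@H:2](CC(F)F)[O:9]1`. On the left stands the nitrone. N8 carries an ethyl group and a formal plus charge, and it is bonded to O9, which holds the formal minus charge. The other neighbour of N8 is C3, a bare methylene end joined to N8 by a double bond. Beside it stands the imine. N7 carries a methyl group, and C2, its double-bond partner, carries one hydrogen and a chain of one methylene group capped by a difluoromethyl group.

As drawn, from left to right, this step is a 1,3-dipolar cycloaddition of a nitrone to an imine.

C3-N7 forms and O9-C2 forms, so the open partners close into a ring of five atoms: N8, C3, N7, C2 and O9. C3-N8 drops to a single bond, and N7-C2 drops to a single bond. The difluorinated chain ends up on C2, the ring carbon next to O9, and the ethyl group stays on N8.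

A chemist planning this step asks one plain thing: how high is the barrier? Two more questions stand behind that one. From what starting point is it counted? And how far does the number move when the same structures are scored by another method?

Ground rules come first: unless something else is named, an energy here is an electronic energy at ωB97M-V/def2-TZVP on geometries from B3LYP-D3(BJ)/def2-SVP in the gas phase, and a barrier is counted from the separated molecules. For the endo saddle point, the calculation finds a barrier in electronic energy above the separated molecules at ωB97M-V/def2-TZVP//B3LYP-D3(BJ)/def2-SVP in the gas phase that comes to 7.6 kcal/mol.

The two partners also form a complex, and the minimum at that end of the path is a second place to start counting. That starting point carries a barrier in electronic energy above the complex of the two partners at ωB97M-V/def2-TZVP//B3LYP-D3(BJ)/def2-SVP in the gas phase that comes to 14.8 kcal/mol. How far apart do the two starting points lie? Counted from the complex of the two partners the barrier in electronic energy at B3LYP-D3(BJ)/def2-SVP in the gas phase is 9.8 kcal/mol higher than counted from the separated molecules. Keep basis-set superposition in mind: with a double-zeta basis, partners that sit close use each other's basis functions, so the complex and the saddle point both come out a few kcal/mol too low relative to the separated molecules.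

Now hold the structures still and change only the method that scores them. What does each method say about the climb from the separated partners? On the geometries optimised at B3LYP-D3(BJ)/def2-SVP, the saddle point's and those of the minima on both sides, the barrier in electronic energy above the separated molecules in the gas phase comes to 2.8 kcal/mol at B3LYP-D3(BJ)/def2-SVP, 11.5 kcal/mol at B3LYP/6-31G(d), 7.7 kcal/mol at ωB97X-D/6-311+G(d,p), 4.5 kcal/mol at ωB97X-D/def2-SVP and 7.6 kcal/mol at ωB97M-V/def2-TZVP. Each of these can also be read against the method that produced the structures. In electronic energy in the gas phase, the change from B3LYP-D3(BJ)/def2-SVP to B3LYP/6-31G(d)//B3LYP-D3(BJ)/def2-SVP raises the barrier, counted from the separated molecules, by 8.7 kcal/mol. Likewise, in electronic energy in the gas phase, the change from B3LYP-D3(BJ)/def2-SVP to ωB97X-D/6-311+G(d,p)//B3LYP-D3(BJ)/def2-SVP raises the barrier, counted from the separated molecules, by 4.9 kcal/mol. And in electronic energy in the gas phase, the change from B3LYP-D3(BJ)/def2-SVP to ωB97X-D/def2-SVP//B3LYP-D3(BJ)/def2-SVP raises the barrier, counted from the separated molecules, by 1.7 kcal/mol.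

Where does the step lead, once the ring has closed? The step shows a reaction energy of -14.3 kcal/mol in electronic energy between the minima at the two ends of the path at B3LYP-D3(BJ)/def2-SVP in the gas phase. The step has a reaction energy of -19.5 kcal/mol in electronic energy between the minima at the two ends of the path at ωB97M-V/def2-TZVP//B3LYP-D3(BJ)/def2-SVP in the gas phase.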